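Two bonds have to be made in `O=[C:8]=[C:5](F)F.C1COC(C[C:4]#[CH:7])O1>>O=[C:8]1[C:5](F)(F)[CH:7]=[C:4]1CC1OCCO1`: C5-C7 and C8-C4. Nothing drawn has to break outright, but C5-C8, drawn double, drops to a single bond. C4-C7 is drawn triple on the left and double on the right. The step drawn here, read from left to right, is a [2+2] cycloaddition of a ketene with an alkyne to a cyclobutenone.

Now look at what sits on each reacting carbon. C8 carries the oxygen and C5 carries both fluorines. C7 is the alkyne end with its hydrogen, and C4 carries the methylene group that leads to the acetal ring. That acetal ring is drawn the same on both sides. The four-membered ring of the product holds the carbonyl group.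

Anyone planning around a computed barrier has to take the level along with the number. The saddle point and the minima on both sides were optimised at B3LYP-D3(BJ)/def2-SVP, and every other level here is a single point on those structures. What does the dispersion term do to the barrier? What does each of the other two levels do to it? And how high is the barrier at each level?

For the energies, unless the sentence names something else, read every energy as electronic energy at B3LYP-D3(BJ)/def2-SVP in the gas phase and every barrier as measured from the separated molecules. Start with the dispersion term: at B3LYP-D3(BJ)/def2-SVP, in electronic energy, the D3(BJ) dispersion term lowers the barrier, counted from the separated molecules, by 4.5 kcal/mol. Now take another functional together with another basis set: with B3LYP-D3(BJ)/def2-SVP as the reference, PBE0-D3(BJ)/def2-TZVP//B3LYP-D3(BJ)/def2-SVP gives a barrier, counted from the separated molecules, that is 1.2 kcal/mol lower, in electronic energy in the gas phase. One further level completes the set: with B3LYP-D3(BJ)/def2-SVP as the reference, ωB97X-D/6-311+G(d,p)//B3LYP-D3(BJ)/def2-SVP gives a barrier, counted from the separated molecules, that is 3.8 kcal/mol higher, in electronic energy in the gas phase.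

Those are the shifts, so now come the barriers themselves, in the same order. For the level that found the geometry, the calculation has a 4.2 kcal/mol barrier at B3LYP-D3(BJ)/def2-SVP in the gas phase, in electronic energy, above the separated molecules. Next stands an 8.7 kcal/mol barrier at B3LYP/def2-SVP//B3LYP-D3(BJ)/def2-SVP in the gas phase, in electronic energy, above the separated molecules. Then comes a 3.0 kcal/mol barrier at PBE0-D3(BJ)/def2-TZVP//B3LYP-D3(BJ)/def2-SVP in the gas phase, in electronic energy, above the separated molecules. The set closes with an 8.0 kcal/mol barrier at ωB97X-D/6-311+G(d,p)//B3LYP-D3(BJ)/def2-SVP in the gas phase, in electronic energy, above the separated molecules.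

And what separates the two ends of the step, the starting pair on one side and the four-membered ring on the other? The same order serves here. The opening entry is a reaction energy of -75.5 kcal/mol at B3LYP-D3(BJ)/def2-SVP in the gas phase, in electronic energy, between the separate, relaxed molecules of the two sides. Next stands a reaction energy of -69.9 kcal/mol at B3LYP/def2-SVP//B3LYP-D3(BJ)/def2-SVP in the gas phase, in electronic energy, between the separate, relaxed molecules of the two sides. Then comes a reaction energy of -78.9 kcal/mol at PBE0-D3(BJ)/def2-TZVP//B3LYP-D3(BJ)/def2-SVP in the gas phase, in electronic energy, between the separate, relaxed molecules of the two sides. The final entry is a reaction energy of -76.6 kcal/mol at ωB97X-D/6-311+G(d,p)//B3LYP-D3(BJ)/def2-SVP in the gas phase, in electronic energy, between the separate, relaxed molecules of the two sides.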